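`C/[CH:3]=[N+:2](/C)[O-:4].C1[CH:6]=[CH:8]1>>C[C@@H:3]1[N:2](C)[O:4][C@H:8]2C[C@@H:6]12`

`COc1ccc(/[CH:3]=[N+:2](/C)[O-:4])cc1.C1[CH:6]=[CH:8]1>>COc1ccc([C@@H:3]2[N:2](C)[O:4][C@H:8]3C[C@@H:6]23)cc1`

The two reactions drawn here belong to one class: read from left to right, each is a 1,3-dipolar cycloaddition of a nitrone to an alkene.

The single change between the two structures is the group on C3 of the nitrone: a methyl group in the methyl member, a 4-methoxyphenyl group in the 4-methoxyphenyl member. C3 is one of the atoms that receives a new bond, which places the varied group directly on a reacting atom. In the 4-methoxyphenyl member, C3 is attached to a benzene ring whose para position carries the methoxy group.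

Apart from that group, the nitrone is drawn alike in both members. C3 bears one hydrogen and is double-bonded to N2. N2 carries a methyl group and a positive formal charge, and it is single-bonded to O4, which carries a negative formal charge. The partner in both reactions is cyclopropene, a three-membered ring in which a methylene carbon is bonded to both C6 and C8, and C6 and C8 are joined by the double bond.

In both reactions, two new bonds form: C3-C6 and O4-C8. No bond is drawn as breaking. C3-N2 drops to a single bond, and C6-C8 drops to a single bond. N2 and O4 carry no formal charge in the products.

Each product is an isoxazolidine, a ring of five atoms running through C3, N2, O4, C8 and C6. It is fused to the three-membered ring, which it shares with the methylene carbon through C6 and C8. N2 keeps its methyl group, and C3 keeps the varied group.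

At 1.0 kcal/mol or less a gap counts as too close to call; a barrier means, for both members, the height above the separated molecules; electronic energy and the gas phase apply to every barrier here; the energies at both levels rest on the geometries optimised at B3LYP-D3(BJ)/def2-SVP.

At B3LYP-D3(BJ)/def2-SVP, the methyl member has a barrier of 4.3 kcal/mol and the 4-methoxyphenyl member one of 5.7 kcal/mol; the methyl member's is the lower by 1.4 kcal/mol.

The methyl member comes to a barrier of 9.4 kcal/mol at ωB97M-V/def2-TZVP, the 4-methoxyphenyl member to one of 10.1 kcal/mol; the gap, 0.7 kcal/mol, is too close to call.

The change from B3LYP-D3(BJ)/def2-SVP to ωB97M-V/def2-TZVP moves the methyl member's barrier by +5.1 kcal/mol and the 4-methoxyphenyl member's by +4.4 kcal/mol; with its sign, as the 4-methoxyphenyl member's barrier less the methyl member's, the gap reads +1.4 kcal/mol and then +0.7 kcal/mol: a move of 0.7 kcal/mol.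

For the 203 pairs counted in this class, which 275 reactions make up, the sizes of the moves have these medians: 5.3 kcal/mol for a barrier, 0.6 kcal/mol for a gap; for eight of ten gaps the move is 1.1 kcal/mol or less; of the 133 pairs whose gap is called at B3LYP-D3(BJ)/def2-SVP, the order at ωB97M-V/def2-TZVP is the same in 106, the reverse in none and too close to call in 27; this pair is one of those counted.

With a further pair of the class in view, the estimate of the gap at ωB97M-V/def2-TZVP is the gap at B3LYP-D3(BJ)/def2-SVP, to within 1.1 kcal/mol in eight cases of ten; against a gap's 0.6 kcal/mol, a barrier's own median move is 5.3 kcal/mol: twice as much or more; the 1.1 kcal/mol comes from the spread of the gaps' moves and says nothing of the error of either level.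

This pair's own move of the gap, 0.7 kcal/mol, lies within the 1.1 kcal/mol that covers eight cases of ten; the pair's order, called at B3LYP-D3(BJ)/def2-SVP, comes too close to call at ωB97M-V/def2-TZVP.

How often such an estimate holds was counted on some computed cases of the class; for further cases it may hold less often.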